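How high is the barrier of the step `CC(=O)Nc1c[c:2]([O:1][CH2:7][CH:6]=[CH2:10])[cH:11][cH:8][cH:9]1>>CC(=O)NC1=C[C:2](=[O:1])[C@H:11]([CH2:10][CH:6]=[CH2:7])[CH:8]=[CH:9]1`, and what does its transition state look like?

The forecaster could see the structures, the bonds that change, the level, the medium and what was asked; it could see no number of the calculation. The step drawn here, read from left to right, is a Claisen-type [3,3]-sigmatropic rearrangement of an allyl vinyl or allyl aryl ether, sulfide or amine. The drawing itself gives the rest of the starting point. In the reactant, O1 joins the benzene ring at C2 and carries the allyl chain C7, C6, C10, with the double bond between C6 and C10. C11 is the ring carbon next to C2, and the acetamido group stands two ring bonds from C2, on the side away from C11. O1-C7 breaks and C11-C10 forms, so the chain ends up attached to C11 by its other end. In the product, C2-O1 rises to a double bond, C7-C6 rises to a double bond and C6-C10 drops to a single bond. C11 is tetrahedral and carries one hydrogen, and the six-membered ring is a cyclohexadienone.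

The forecaster reasoned that the ring would give up part of its stabilisation at the transition state. It thought that the ordered cyclic array would also lose entropy, and that the meta acetamido group would help only mildly. The forecaster judged that these costs would set the height of the barrier. It reasoned that the carbon-oxygen bond should break somewhat ahead of carbon-carbon bond formation. It argued that the oxygen end would be the better leaving partner, and that the ring carbon would have to begin giving up its stabilisation. The forecaster assumed that the dienone product would lie above the reactant, which should pull the transition state toward the product side. It concluded that the geometry would still stay roughly midway overall, and that the transition state would be central.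

Now to the calculation, starting from the geometry. The optimised transition state has a single imaginary frequency of 396i cm-1. Its six ring atoms lie roughly as in the chair form of cyclohexane. The forming bond stands at a C11-C10 distance of 2.21 Å at the transition state. The forecast of 2.25 Å for C11-C10 was 0.04 Å too long, which counts as a hit. The path then ends with a C11-C10 distance of 1.56 Å at the product end of the path. The bond that breaks starts from an O1-C7 distance of 1.42 Å at the reactant end of the path and comes to an O1-C7 distance of 2.10 Å at the transition state. The forecast of 1.95 Å for O1-C7 was 0.15 Å too short, which counts as a hit.

How far have the bonds come? Bond orders are Wiberg bond orders in the IAO basis and charges are IAO charges, at B3LYP-D3(BJ)/def2-SVP. On these terms the saddle point has a C11-C10 bond order of 0.37 at the transition state and an O1-C7 bond order of 0.31. C11-C10 has made 39% of its change in bond order, and O1-C7 has made 68% of its change in bond order. On average the two forming and breaking bonds stand at 53% of their change in bond order. On where the saddle point lies along the path, the blind forecast that the transition state would be central holds: the saddle point is central. The path has a single stage, and O1-C7 is further along than C11-C10 at the transition state. As for the sequence, along the path O1-C7 changes before C11-C10. C11-C10 makes up 50% of the stretching of the two forming and breaking bonds in the imaginary mode, and O1-C7 makes up 50% of the stretching of the two forming and breaking bonds in the imaginary mode.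

The other bonds on the way to the product come next. Within the benzene ring, the saddle point has a C11-C2 bond order of 1.17 at the transition state, a C11-C8 bond order of 1.26 and a C8-C9 bond order of 1.59. The allyl chain shows a C7-C6 bond order of 1.50 and a C6-C10 bond order of 1.43, and the future carbonyl has a C2-O1 bond order of 1.42. The two atoms of the breaking bond can be followed by their charges. O1 carries a charge of -0.33 e on O1 at the reactant end of the path and then a charge of -0.45 e on O1 at the transition state. C7 carries a charge of -0.04 e on C7 at the reactant end of the path and then a charge of -0.14 e on C7 at the transition state.

That leaves the energies. For these, what follows is free energy (harmonic, 1 atm) at B3LYP-D3(BJ)/def2-TZVP on geometries from B3LYP-D3(BJ)/def2-SVP in the gas phase, with each barrier counted from the minimum at the reactant end of the path, wherever nothing else is named. The step comes with a reaction energy of 8.1 kcal/mol between the minima at the two ends of the path, in free energy (harmonic, 1 atm) at B3LYP-D3(BJ)/def2-TZVP//B3LYP-D3(BJ)/def2-SVP in the gas phase. The calculation also tries two continuum media. At B3LYP-D3(BJ)/def2-SVP, in electronic energy, a conductor-like polarizable continuum model of acetonitrile in place of the gas phase lowers the barrier, counted from the minimum at the reactant end of the path, by 1.1 kcal/mol. At B3LYP-D3(BJ)/def2-SVP, in electronic energy, a conductor-like polarizable continuum model of toluene in place of the gas phase moves the barrier, counted from the minimum at the reactant end of the path, by 0.6 kcal/mol: the two values count as about the same. Last comes the height of the barrier across the methods. With the saddle point and the minima on both sides kept as optimised at B3LYP-D3(BJ)/def2-SVP, the barrier in free energy (harmonic, 1 atm) above the minimum at the reactant end of the path in the gas phase comes to 33.0 kcal/mol at B3LYP-D3(BJ)/def2-SVP, 40.1 kcal/mol at M06-2X/6-31G(d), 35.9 kcal/mol at PBE0-D3(BJ)/def2-SVP, 39.1 kcal/mol at ωB97X-D/def2-TZVP and 31.0 kcal/mol at B3LYP-D3(BJ)/def2-TZVP. The blind forecast of 32.0 kcal/mol for the barrier in free energy (harmonic, 1 atm) above the minimum at the reactant end of the path at B3LYP-D3(BJ)/def2-TZVP//B3LYP-D3(BJ)/def2-SVP in the gas phase was 1.0 kcal/mol too high, which counts as a hit.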